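What has to be known before anything else is what is drawn: `OC[C@@H]1[C@H]([C@H](O[C@H]2[C@H]([C@@H](O)[C@H](O)[C@@H](CO)O2)O)[C@H]([N:3]1CCC[CH2:7][Br:6])CCO)O>>O[C@@H]1[C@@H](CO)[N+:3]2([C@H](CCO)[C@H]1O[C@@H]1O[C@@H]([C@@H](O)[C@H](O)[C@@H]1O)CO)[CH2:7]CCC2.[Br-:6]`. The forecaster thought first of the charges: a neutral molecule would turn into a separated cation and anion. In kind, the step is a ring closure in which an amine displaces bromide from its own chain.

What would that charge separation cost? The forecaster reasoned that it would be poorly rewarded in the gas phase and that the barrier would be pushed up. Two effects should lower the barrier again. The tether should hold the lone pair of N3 near C7, and only a few chain rotors should freeze. The forecaster assumed that hydroxyl groups could reach the departing bromide and stabilise the developing anion. What might work the other way? The forecaster judged that the two substituted carbons flanking N3 would make the attack harder. It reasoned that the closing ring would bend the nitrogen-carbon-bromine angle away from linear at some cost.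

And what should the transition state look like? The forecaster pictured a late one with substantial ion-pair character. It reasoned that the carbon-bromine bond would be stretched well beyond its normal length, with help from the hydroxyl groups at the bromide. It expected the new nitrogen-carbon bond to be fairly short and clearly longer than the final bond.

Each of these claims needs a number. The origin of both geometries and energies is a neural network potential named OrbMol v2. Barriers start from the minimum at the start of the path, in gas-phase free energy (Grimme's treatment of low modes, at 298 K and 1 atm).

How high is the climb? The reactant faces a barrier of 26.3 kcal/mol. The blind guess of 23.0 kcal/mol for the barrier turned out 3.3 kcal/mol too low. A single starting conformer underlies the barrier.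

And the overall balance of the step? The calculation arrives at a reaction energy of -12.0 kcal/mol, from one end of the path to the other, with the products together as an ion pair.

What bonding does the saddle point hold? GFN2-xTB provided the bond orders, of Wiberg's kind. The optimised structure shows an N3-C7 bond order of 0.34 at the saddle point and a C7-Br6 bond order of 0.54.

Those orders leave the distances to be asked about, beginning at the nitrogen. The saddle point has N3-C7 measuring 2.02 Å at the transition state, set beside an N3-C7 separation of 1.53 Å at the product end. The blind guess of 2.05 Å for N3-C7 at the saddle point lay 0.03 Å too long.

What of the bromide? The carbon-bromine bond shows C7-Br6 of length 1.95 Å at the path's start and C7-Br6 at 2.53 Å in the transition structure. The forecast of 2.60 Å for C7-Br6 turned out 0.07 Å too long. The potential imitates ωB97M-V in def2-TZVPD.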